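`CCC[C:3]#[N+:5][CH2-:4].C1CC[C:8](=[O:1])C1`

What does replacing the propyl group by a cyclopropyl group do to the barrier of this ring-forming addition to a ketone, and to its transition state?

The single change sits on C3: the propyl member carries an open chain of three carbons there, the cyclopropyl member a three-membered carbon ring joined through one ring atom. The partners are `[CH2-][N+]#CCCC` for the propyl member, `[CH2-][N+]#CC1CC1` for the cyclopropyl member, and in both cases the ketone `O=C1CCCC1`. With labels, the two reactions are drawn as `CCC[C:3]#[N+:5][CH2-:4].C1CC[C:8](=[O:1])C1>>CCC[C:3]1=[N:5][CH2:4][O:1][C:8]12CCCC2` and `C1CC1[C:3]#[N+:5][CH2-:4].C1CC[C:8](=[O:1])C1>>C1CC[C:8]2(C1)[C:3](C1CC1)=[N:5][CH2:4][O:1]2`. Two bonds form in each: C3-C8 joins the carbon bearing the varied group to the carbonyl carbon, and C4-O1 joins the methylene end to the carbonyl oxygen. The changed group stands directly on C3, an atom that gains a bond, while C4 lies beyond N5 at the other end of the chain.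

How high is each barrier? What does each transition state look like at C3-C8 and at C4-O1? Where does each reaction end?

What follows is electronic energy at ωB97M-V/def2-TZVP on geometries from B3LYP-D3(BJ)/def2-SVP in the gas phase, with each barrier counted from the separated molecules, wherever nothing else is named. For this pair, from the cyclopropyl member to the propyl member the barrier in electronic energy above the separated molecules at ωB97M-V/def2-TZVP//B3LYP-D3(BJ)/def2-SVP in the gas phase goes down by 1.4 kcal/mol, from 6.6 kcal/mol to 5.2 kcal/mol.

Now the transition states. The bond to ask about next is C3-C8, at the atom with the changed group; then comes C4-O1 at the methylene end. Bond orders are Wiberg bond orders in the IAO basis, at B3LYP-D3(BJ)/def2-SVP. Set side by side, the two members are about the same in the C3-C8 distance, the C4-O1 distance, the share of its change in bond order that C3-C8 has made and the share of its change in bond order that C4-O1 has made, all at the transition state. Within each member, which of the two new bonds has come further? At the transition state of the propyl member, C4-O1 is less advanced than C3-C8, and at the transition state of the cyclopropyl member, C3-C8 is further along than C4-O1. And where on the path do these structures stand? The transition state is early in both members.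

The step ends with the new ring closed and C8-O1 dropped to a single bond, in `CCC[C:3]1=[N:5][CH2:4][O:1][C:8]12CCCC2` for the propyl member and `C1CC[C:8]2(C1)[O:1][CH2:4][N:5]=[C:3]2C1CC1` for the cyclopropyl member. In each product C3 is double-bonded to N5 and still carries the varied group, and C8 is the spiro centre shared by the new ring and the carbocycle of the ketone. How do the two reaction energies compare? The reaction energy in electronic energy between the separate, relaxed molecules of the two sides at ωB97M-V/def2-TZVP//B3LYP-D3(BJ)/def2-SVP in the gas phase for the cyclopropyl member, -57.8 kcal/mol, and that for the propyl member, -58.5 kcal/mol, are about the same.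

Back at the barriers, the barrier in electronic energy above the separated molecules at B3LYP-D3(BJ)/def2-SVP in the gas phase for the propyl member, 3.2 kcal/mol, is lower than that for the cyclopropyl member, 4.9 kcal/mol.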